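`CC(C)OC[CH2:9][C:6](=O)[CH:4]=[N+:8]=[N-:5]`

A diazo group and a ketone carbonyl stand side by side in the reactant, and the methylene carbon C9 is bonded to the carbonyl carbon C6: `CC(C)OC[CH2:9][C:6](=O)[CH:4]=[N+:8]=[N-:5]>>CC(C)OC[CH2:9][CH:4]=[C:6]=O.[N:8]#[N:5]`. As drawn, from left to right, this step is a Wolff rearrangement. The reactant is a diazoketone with an isopropyl ether oxygen at the end of its two-carbon chain. Its diazo carbon C4 bears one hydrogen, and the two nitrogens on C4 carry formal charges, positive on N8 and negative on N5. The product side holds two molecules: a ketene that carries the isopropyl ether chain, with C4 and C6 as its two cumulated carbons, and molecular nitrogen, made of N8 and N5 and bearing no formal charges. One bond forms and two break. The new bond is C9-C4, which places the methylene carbon on the former diazo carbon. C9-C6 breaks, and C4-N8 breaks, which separates N8 and N5 from the carbon skeleton. C6-C4 rises to a double bond, and C6 keeps its oxygen as the end of the ketene. N8-N5, drawn double in the reactant, is drawn triple in the product. A reaction energy here is the product side's energy less the reactant side's, taken between the separate, relaxed molecules of the two sides; throughout this class one molecule becomes two; the level is B3LYP-D3(BJ)/def2-SVP in the gas phase, for geometries and harmonic frequencies too; each species counts as an ideal gas at 1 atm, 298.15 K. The electronic reaction energy of this step, -22.9 kcal/mol, becomes -35.0 kcal/mol in free energy: the correction amounts to -12.1 kcal/mol. One molecule ends as two, so vibration has turned into free motion: the entropy term alone comes to -10.2 kcal/mol; the rest of the correction, -1.9 kcal/mol, is zero-point energy and thermal enthalpy. Whatever the class, over 8,144 computed steps in which one molecule becomes two, the largest with 24 non-hydrogen atoms, the corrections have their median at -15.1 kcal/mol; -17.1 kcal/mol to -13.3 kcal/mol holds four in five; so a step of no known class is estimated by its electronic reaction energy less 15.1 kcal/mol, with 2.0 kcal/mol as the margin. The margin is too narrow for some kinds of splitting, though, which take off about 18 kcal/mol. In this one class 110 steps are counted: median correction -12.7 kcal/mol, four fifths of them between -13.3 kcal/mol and -12.1 kcal/mol; this step's own correction lies at the upper end of that range. The finer rule puts the reaction energy in free energy of a further step of the class at its electronic reaction energy less 12.7 kcal/mol, margin 0.6 kcal/mol (how far that range reaches from its median); the margins told here describe the correction's spread, not the reaction energy's accuracy. Here the rule by the count of molecules yields -38.0 kcal/mol and the calculation -35.0 kcal/mol: a gap of 3.0 kcal/mol, outside that rule's margin of 2.0 kcal/mol. With the class known, -22.9 kcal/mol less 12.7 kcal/mol comes to -35.6 kcal/mol, which leaves 0.6 kcal/mol to the computed -35.0 kcal/mol, inside the class's margin of 0.6 kcal/mol; on this step the class's rule is the closer of the two. B3LYP-D3(BJ)/def2-SVP puts this step's electronic reaction energy too high: on the same geometries ωB97M-V/def2-TZVP gives -34.0 kcal/mol.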